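In `CS[c:6]1o[cH:5][cH:4][cH:3]1` a methylthio group sits on C6, next to the ring oxygen, and C5 on the other side of that oxygen carries only hydrogen. In `C1COC([CH:7]=[O:8])O1` the aldehyde carbon C7 carries a five-membered ring with two oxygen atoms.

What happens between them? The step as drawn is `CS[c:6]1o[cH:5][cH:4][cH:3]1.C1COC([CH:7]=[O:8])O1>>CS[C@@:6]12O[C@@H:5]([CH:4]=[CH:3]1)[O:8][C@H:7]2C1OCCO1`. Two bonds form, C6-C7 and C5-O8. C3-C4 rises to a double bond, and C7-O8 drops to a single bond. As drawn, from left to right, this step is a hetero-Diels-Alder reaction of a diene with a heterodienophile.

How high should the climb be? The forecaster reasoned that the furan ring would give up its stabilisation on serving as a diene. It expected the carbon-oxygen pi bond of a carbonyl dienophile to cost more still. It reasoned that the methylthio group and the acetal substituent would help by improving the electronic match. The forecaster expected a barrier raised by these costs. It also expected the reaction to release energy, though the gain from two new sigma bonds should nearly cancel against that loss.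

What does the calculation say? The setting, unless another is named: electronic energy, ωB97M-V/def2-TZVP//B3LYP-D3(BJ)/def2-SVP, the gas phase, with a barrier measured from the separated molecules. The transition state is endo, with the reacting atoms in a ring of six. The calculation arrives at a 20.6 kcal/mol barrier at ωB97M-V/def2-TZVP//B3LYP-D3(BJ)/def2-SVP in the gas phase, in electronic energy, above the separated molecules. For the height of the climb, the blind forecast of 24.0 kcal/mol for the barrier in electronic energy above the separated molecules at ωB97M-V/def2-TZVP//B3LYP-D3(BJ)/def2-SVP in the gas phase came out 3.4 kcal/mol too high.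

Does the number depend on the kind of energy? Adding the zero-point term yields a 22.3 kcal/mol barrier at ωB97M-V/def2-TZVP//B3LYP-D3(BJ)/def2-SVP in the gas phase, in electronic energy with zero-point energy, above the separated molecules. Enthalpy comes next, with a 21.3 kcal/mol barrier at ωB97M-V/def2-TZVP//B3LYP-D3(BJ)/def2-SVP in the gas phase, in enthalpy, above the separated molecules. The free energy of activation is the difference in free energy between the saddle point and the separated reactants at a chosen temperature and standard state. The harmonic treatment yields a 37.1 kcal/mol barrier at ωB97M-V/def2-TZVP//B3LYP-D3(BJ)/def2-SVP in the gas phase, in free energy (harmonic, 1 atm), above the separated molecules. The treatment of low modes yields a 37.1 kcal/mol barrier at ωB97M-V/def2-TZVP//B3LYP-D3(BJ)/def2-SVP in the gas phase, in free energy (low modes after Grimme, 1 atm), above the separated molecules. The other standard state brings a 35.2 kcal/mol barrier at ωB97M-V/def2-TZVP//B3LYP-D3(BJ)/def2-SVP in the gas phase, in free energy (harmonic, 1 M), above the separated molecules, and with the low modes treated, a 35.2 kcal/mol barrier at ωB97M-V/def2-TZVP//B3LYP-D3(BJ)/def2-SVP in the gas phase, in free energy (low modes after Grimme, 1 M), above the separated molecules.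

Does it depend on the level? With the geometries kept, the barrier in electronic energy above the separated molecules in the gas phase, always with the saddle point and the minima on both sides as optimised at B3LYP-D3(BJ)/def2-SVP, comes to 18.1 kcal/mol at B3LYP-D3(BJ)/def2-SVP, 17.4 kcal/mol at B3LYP-D3(BJ)/6-31G(d), 14.2 kcal/mol at PBE0-D3(BJ)/def2-SVP, 19.7 kcal/mol at ωB97X-D/def2-SVP and 20.6 kcal/mol at ωB97M-V/def2-TZVP. Each can be set against the level of the geometries. Going from B3LYP-D3(BJ)/def2-SVP to B3LYP-D3(BJ)/6-31G(d)//B3LYP-D3(BJ)/def2-SVP, in electronic energy in the gas phase, moves the barrier, counted from the separated molecules, by 0.7 kcal/mol: the two values count as about the same. With another functional, going from B3LYP-D3(BJ)/def2-SVP to PBE0-D3(BJ)/def2-SVP//B3LYP-D3(BJ)/def2-SVP, in electronic energy in the gas phase, lowers the barrier, counted from the separated molecules, by 3.9 kcal/mol. The last comparison is that going from B3LYP-D3(BJ)/def2-SVP to ωB97X-D/def2-SVP//B3LYP-D3(BJ)/def2-SVP, in electronic energy in the gas phase, raises the barrier, counted from the separated molecules, by 1.6 kcal/mol.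

Where does the step lead? The step has a 5.9 kcal/mol reaction energy at ωB97M-V/def2-TZVP//B3LYP-D3(BJ)/def2-SVP in the gas phase, in electronic energy, between the minima at the two ends of the path. It also has a 12.9 kcal/mol reaction energy at B3LYP-D3(BJ)/def2-SVP in the gas phase, in electronic energy, between the minima at the two ends of the path. It further has a -3.4 kcal/mol reaction energy at ωB97M-V/def2-TZVP//B3LYP-D3(BJ)/def2-SVP in the gas phase, in electronic energy, between the separate, relaxed molecules of the two sides. As to the energy of the whole step, the blind forecast of -4.0 kcal/mol for the reaction energy in electronic energy between the separate, relaxed molecules of the two sides at ωB97M-V/def2-TZVP//B3LYP-D3(BJ)/def2-SVP in the gas phase came out 0.6 kcal/mol too low, which counts as a hit.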